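`[Pd+:6](<-[OH:5][B-:3]1([c:4]2ccc(F)cc2)OCCO1)(<-[P:1](c1ccccc1)(c1ccccc1)c1ccccc1)[c:2]1n2c(nnc(c2nc1)-c1ccccc1)O`

Next to the metal sit a fused heteroaryl group through C2, a phosphine through P1 and a hydroxyl oxygen, O5, which also holds boron B3. Here is the step: `[Pd+:6](<-[OH:5][B-:3]1([c:4]2ccc(F)cc2)OCCO1)(<-[P:1](c1ccccc1)(c1ccccc1)c1ccccc1)[c:2]1n2c(nnc(c2nc1)-c1ccccc1)O>>[Pd:6]([c:4]1ccc(cc1)F)(<-[OH:5][B:3]1OCCO1)([c:2]1cnc2n1c(O)nnc2-c1ccccc1)<-[P:1](c1ccccc1)(c1ccccc1)c1ccccc1` The step is a transmetalation from a bound boronate. Which phosphine do you see? The phosphine is triphenylphosphine, bound through P1. This is a single step of the cycle, from a complex treated as already formed. And the fluorophenyl ring on boron? At the start C4 is bound to B3 and already reaches the fourth site on Pd6. Pd6-C4 forms and C4-B3 breaks. Both geometries and energies rest on OrbMol v2, which is a neural network potential.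

The forecaster saw a cationic, square-planar palladium with C4 already leaning toward it, and reasoned that little reorganisation was needed. The fluoroaryl group seemed only a weak nucleophile, yet the cationic metal and the electron-rich boronate pulled together, and the glycol ester oxygens made the neutral boron fragment a good leaving partner. With the pre-contact already paid for, the forecaster judged the barrier to be low to middling. The collapse of charge separation and a strong bond from palladium to the aryl pointed downhill. Against this, the aryl ended opposite the phosphine, both strong donors, and O5 became a weak neutral donor opposite C2, which tempered the expected energy release. The saddle point was placed early to central, with Pd6-C4 already near its final length and C4-B3 only partly stretched.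

What did the calculation find? The scale is gas-phase electronic energy, from the first minimum. The path begins with a climb of 10.4 kcal/mol to the saddle point. The path was followed from one initial conformer. How did the barrier forecast fare? For the barrier the forecast stood at 10.0 kcal/mol, 0.4 kcal/mol too low. Counted from the start, the final form is 3.4 kcal/mol lower, and the profile also carries 13.8 kcal/mol for the reverse step. The guess of -9.0 kcal/mol for end minus start ended up 5.6 kcal/mol too low. The potential imitates ωB97M-V with def2-TZVPD.

How far has the forming bond travelled? Pd6-C4 is 2.30 Å at the start, 2.13 Å in the transition state and 2.03 Å at the end. The guess of 2.20 Å for the forming bond at the saddle point lay 0.07 Å too long. And the breaking bond? At the start C4-B3 is 1.64 Å, at the transition state 1.98 Å. The guess of 1.85 Å for the breaking bond at the transition state came out 0.13 Å too short. What shape does the metal take? Around Pd6, C4 faces P1 and O5 faces C2 at the saddle point. At the transition state the angle P1-Pd6-C4 is 180°, at the end 177°, and the angle C4-Pd6-O5 moves from 70° at the start to 80° in the transition state and to 91° at the end. Now look at the remaining groups on palladium. Pd6-C2 keeps the value 1.97 Å from start to end, and Pd6-O5 goes from 2.09 Å at the start to 2.13 Å in the transition state.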